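`C[Si](C)(C)[CH:3]=[N+:7]=[N-:8].COC[CH:5]=[CH2:9]`

Two bonds have to be made: C3-C5 forms, and N8-C9 forms. Nothing is marked as breaking outright. The partners are `C[Si](C)(C)[CH:3]=[N+:7]=[N-:8]`, whose C3 carries the trimethylsilyl group and is joined to N7, with N8 at the end of the chain, and `COC[CH:5]=[CH2:9]`, whose C5 holds the methoxymethyl arm while C9 is the plain methylene end. The drawn structures also show what must give way. C5-C9 drops to a single bond, and C3-N7 drops to a single bond. The product is `COC[C@@H:5]1[C@H:3]([Si](C)(C)C)[N:7]=[N:8][CH2:9]1`, a ring in which the silyl group and the methoxymethyl arm stand on neighbouring carbons.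

At the saddle point the reacting atoms C3, N7, N8, C9 and C5 form a ring of five atoms. That saddle point, and the minima on both sides of it, were optimised at B3LYP-D3(BJ)/def2-SVP in the gas phase; every other level is a single point on those geometries.

What has to be known before a barrier can be quoted at all? A convention is needed: barriers are counted from the separated molecules; unless something else is named they are given in electronic energy, in the gas phase, at B3LYP-D3(BJ)/def2-SVP. With that fixed, the climb to the saddle point comes out as a 13.2 kcal/mol barrier in electronic energy above the separated molecules at B3LYP-D3(BJ)/def2-SVP in the gas phase.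

A sceptic now asks how much of that number belongs to the molecule and how much to the level. How far does the barrier differ when only the functional's name changes and the basis set stays? In the calculation, going from B3LYP-D3(BJ)/def2-SVP to PBE0-D3(BJ)/def2-SVP//B3LYP-D3(BJ)/def2-SVP, in electronic energy in the gas phase, moves the barrier, counted from the separated molecules, by 0.3 kcal/mol, which counts as about the same.

And with the other basis set under that same functional? Here going from B3LYP-D3(BJ)/def2-SVP to PBE0-D3(BJ)/def2-TZVP//B3LYP-D3(BJ)/def2-SVP, in electronic energy in the gas phase, raises the barrier, counted from the separated molecules, by 3.2 kcal/mol.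

What of the third functional, taken with that second basis set? For this saddle point, going from B3LYP-D3(BJ)/def2-SVP to ωB97X-D/def2-TZVP//B3LYP-D3(BJ)/def2-SVP, in electronic energy in the gas phase, raises the barrier, counted from the separated molecules, by 7.6 kcal/mol.

The shifts are known; what do the barriers themselves come to, level by level in the same order? Side by side, the barrier in electronic energy above the separated molecules in the gas phase, always with the saddle point and the minima on both sides as optimised at B3LYP-D3(BJ)/def2-SVP, comes to 13.2 kcal/mol at B3LYP-D3(BJ)/def2-SVP, 12.9 kcal/mol at PBE0-D3(BJ)/def2-SVP, 16.3 kcal/mol at PBE0-D3(BJ)/def2-TZVP and 20.7 kcal/mol at ωB97X-D/def2-TZVP.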